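In `O=C(c1cc(C(=O)C(F)(F)F)c[n:5]c1)C(F)(F)F.C[C:8](=[O:7])[O:1][OH:2]>>O=C(c1cc(C(=O)C(F)(F)F)c[n+:5]([O-:2])c1)C(F)(F)F.C[C:8]([OH:7])=[O:1]`, N5 is a ring nitrogen with a hydrogen-bearing ring carbon on each side. Each of those neighbours leads on to a ring carbon that carries a trifluoroacetyl group, and the ring carbon between these two acylated positions lies opposite N5. In the peracid, O2 carries H2 and is bonded to O1, O1 is bonded to C8, and C8 carries the carbonyl oxygen O7 and a methyl group.

Across the arrow, N5-O2 forms and H2-O7 forms, while O2-H2 and O2-O1 break. O1-C8 rises to a double bond and C8-O7 drops to a single bond. In the drawn product, N5 has a formal positive charge and O2 a formal negative one.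

The step drawn here, read from left to right, is an oxidation of a pyridine at nitrogen to its N-oxide by a peracid.

How high is the barrier of this step, and is it one number at all? What follows is electronic energy at ωB97M-V/def2-TZVP on geometries from B3LYP-D3(BJ)/def2-SVP in the gas phase, with each barrier counted from the separated molecules, wherever nothing else is named. On that convention, the saddle point of the step has a 28.7 kcal/mol barrier above the separated molecules, in electronic energy at ωB97M-V/def2-TZVP//B3LYP-D3(BJ)/def2-SVP in the gas phase.

What does the barrier become when the kind of energy changes? Zero-point energy is the vibrational energy that a molecule retains even in its lowest vibrational state. Counting it, the calculation arrives at a 28.0 kcal/mol barrier above the separated molecules, in electronic energy with zero-point energy at ωB97M-V/def2-TZVP//B3LYP-D3(BJ)/def2-SVP in the gas phase. Enthalpy is the next kind, with a 28.2 kcal/mol barrier above the separated molecules, in enthalpy at ωB97M-V/def2-TZVP//B3LYP-D3(BJ)/def2-SVP in the gas phase.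

Free energy opens with a 38.9 kcal/mol barrier above the separated molecules, in free energy (harmonic, 1 atm) at ωB97M-V/def2-TZVP//B3LYP-D3(BJ)/def2-SVP in the gas phase. A separate treatment of the low modes leads to a 40.9 kcal/mol barrier above the separated molecules, in free energy (low modes after Grimme, 1 atm) at ωB97M-V/def2-TZVP//B3LYP-D3(BJ)/def2-SVP in the gas phase. The other standard state leads to a 37.0 kcal/mol barrier above the separated molecules, in free energy (harmonic, 1 M) at ωB97M-V/def2-TZVP//B3LYP-D3(BJ)/def2-SVP in the gas phase. With both changes made, the step has a 39.0 kcal/mol barrier above the separated molecules, in free energy (low modes after Grimme, 1 M) at ωB97M-V/def2-TZVP//B3LYP-D3(BJ)/def2-SVP in the gas phase.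

What happens when only the method of the energy calculation changes? Keeping the structures of the saddle point and of the minima on both sides as B3LYP-D3(BJ)/def2-SVP gave them, the barrier in electronic energy above the separated molecules in the gas phase is 18.4 kcal/mol at B3LYP-D3(BJ)/def2-SVP, 32.4 kcal/mol at M06-2X/def2-TZVP, 26.7 kcal/mol at ωB97X-D/def2-SVP, 28.5 kcal/mol at ωB97X-D/def2-TZVP and 28.7 kcal/mol at ωB97M-V/def2-TZVP.

Each of three of these values can also be stated as a shift. Set against B3LYP-D3(BJ)/def2-SVP, ωB97X-D/def2-SVP//B3LYP-D3(BJ)/def2-SVP raises the barrier, counted from the separated molecules, by 8.3 kcal/mol; both barriers are in electronic energy in the gas phase. Likewise, set against B3LYP-D3(BJ)/def2-SVP, ωB97X-D/def2-TZVP//B3LYP-D3(BJ)/def2-SVP raises the barrier, counted from the separated molecules, by 10.1 kcal/mol; both barriers are in electronic energy in the gas phase. Finally, set against B3LYP-D3(BJ)/def2-SVP, M06-2X/def2-TZVP//B3LYP-D3(BJ)/def2-SVP raises the barrier, counted from the separated molecules, by 14.0 kcal/mol; both barriers are in electronic energy in the gas phase.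

And what does a surrounding continuum do to the barrier? Two solvents and two models make four cases. Going from the gas phase to a conductor-like polarizable continuum model of acetonitrile at B3LYP-D3(BJ)/def2-SVP, in electronic energy, lowers the barrier, counted from the separated molecules, by 5.0 kcal/mol. Next, going from the gas phase to the SMD (solvation model based on density) continuum model of acetonitrile at B3LYP-D3(BJ)/def2-SVP, in electronic energy, lowers the barrier, counted from the separated molecules, by 4.0 kcal/mol. With the other solvent, going from the gas phase to a conductor-like polarizable continuum model of toluene at B3LYP-D3(BJ)/def2-SVP, in electronic energy, lowers the barrier, counted from the separated molecules, by 2.6 kcal/mol. Last, going from the gas phase to the SMD (solvation model based on density) continuum model of toluene at B3LYP-D3(BJ)/def2-SVP, in electronic energy, lowers the barrier, counted from the separated molecules, by 1.7 kcal/mol.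

Where does the step lead? The step has a -25.1 kcal/mol reaction energy between the minima at the two ends of the path, in electronic energy at ωB97M-V/def2-TZVP//B3LYP-D3(BJ)/def2-SVP in the gas phase. The path shows a -28.3 kcal/mol reaction energy between the minima at the two ends of the path, in electronic energy at B3LYP-D3(BJ)/def2-SVP in the gas phase.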